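Start with the groups at the reacting atoms, as drawn: `C[C:4]#[N+:9][CH2-:5].C/[CH:1]=[N:7]/C>>C[C:4]1=[N:9][CH2:5][N:7](C)[C@H:1]1C`. As drawn, from left to right, this step is a 1,3-dipolar cycloaddition of a nitrile ylide to an imine. In the ylide, C4 carries a methyl group and a triple bond to N9, which has the formal positive charge; C5, at the other end, is a methylene with the formal negative charge. In the imine, C1 carries a methyl group and one hydrogen, N7 carries a methyl group, and those two methyl groups stand trans across the double bond. Two bonds form: C4-C1 and C5-N7. C1-N7 drops to a single bond. New in the product: a neutral five-membered ring holding both nitrogens. C1 is a stereocentre, N7 bears three carbons, and the ylide's triple bond is now a ring double bond at C4. Electronic energies in the gas phase, barriers from the separated molecules; both levels on geometries from B3LYP-D3(BJ)/def2-SVP. This step's barrier is 7.4 kcal/mol at M06-2X/def2-TZVP and 7.0 kcal/mol at ωB97M-V/def2-TZVP: it moves by -0.4 kcal/mol. In its class the 31 steps computed alike have a median move of -0.4 kcal/mol; the middle eight tenths reach from -0.6 kcal/mol to -0.1 kcal/mol: this step lies inside that span. The class's median added to the barrier at M06-2X/def2-TZVP estimates the barrier at ωB97M-V/def2-TZVP for a next step computed alike, 0.3 kcal/mol being the allowance: it held in eight of ten or more of these steps. Left as they are, this step's two barriers are 0.4 kcal/mol apart; after the median is added the sum, 7.0 kcal/mol, stands 0.0 kcal/mol away, within the allowance. This step is itself among the 31 steps counted.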